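How far along its path does the saddle point of `[CH:9]#[N+:3][NH-:6].O=[N+]([O-])c1ccc([C:7]#[CH:1])cc1>>O=[N+]([O-])c1ccc(-[c:7]2[cH:9][n:3][nH:6][cH:1]2)cc1` lie, and does this step go with its class?

Two bonds have to be made, C9-C7 and N6-C1, and no bond breaks outright. The step drawn here, read from left to right, is a 1,3-dipolar cycloaddition of a nitrile imine to an alkyne.

Let us take the partners one at a time and look at what stands on each reacting atom. The nitrile imine `[CH:9]#[N+:3][NH-:6]` is a chain of three heavy atoms: C9, N3 and N6. C9 is the carbon end. It carries one hydrogen and is joined to N3 by a triple bond. N3 is the middle atom. It carries the formal positive charge and bears no hydrogen and no other group. N6 is the nitrogen end, with the formal negative charge and one hydrogen. This partner has no other substituent.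

The alkyne `[CH:1]#[C:7]c1ccc([N+](=O)[O-])cc1` has its triple bond between C7 and C1. C1 is the terminal carbon and bears one hydrogen. C7 bears a benzene ring, a ring of six carbons, and the nitro group stands para to the alkyne on that ring. So of the four atoms that take part in new bonds, C9, N6 and C1 each bear one hydrogen, and C7 bears the aryl group.

Now bring the two partners to each other. The carbon end of the nitrile imine, C9, meets the aryl-bearing carbon C7, and the nitrogen end, N6, meets the terminal carbon C1. At the saddle point the reacting atoms C9, N3, N6, C1 and C7 form a ring of five atoms.

The product `O=[N+]([O-])c1ccc(-[c:7]2[cH:9][n:3][nH:6][cH:1]2)cc1` is a pyrazole, and its ring runs C7, C9, N3, N6, C1 and back to C7. Written with alternating bonds, C9-N3 drops to a double bond and C7-C1 drops to a double bond. N3-N6 is drawn as a single bond on both sides. N6 keeps its hydrogen, and C9 and C1 keep theirs. C7 still carries the aryl group with its nitro group. The formal charges on N3 and N6 are gone in the product, while the nitro group is drawn with its own pair of charges on both sides.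

How far, then, have C9-C7 and N6-C1 come at the saddle point?

At B3LYP-D3(BJ)/def2-SVP in the gas phase: electronic energies, counted from the complex of the two partners; a bond's progress is the share made of its change in Wiberg bond order between the path's two ends. This step's barrier is 10.6 kcal/mol and its reaction energy -105.8 kcal/mol. The saddle point has C9-C7 at 2.39 Å (bond order 0.21) and N6-C1 at 2.29 Å (bond order 0.24). At the saddle point the two forming bonds have come 17% of their way on the mean; its class, 149 steps computed alike, has a median of 15%, with eight of ten from 13% to 17%: this step lies at the upper edge of that span, within a point of its end. Of these steps the half with a reaction energy of -107.9 kcal/mol or under has its saddle points at a median of 14%, the other half at 16%: 2 points apart, the more downhill half the less far along, but step by step the tie is weak (a correlation of +0.44 between reaction energy and progress; under +0.50): in this class the two halves do not part clearly; this step is of the less downhill half. Taken class by class, 87 classes computed alike: the classes' saddle points lie at a median of 27% in the third with the most downhill median reaction energies (-107.9 kcal/mol to -31.5 kcal/mol), 39% in the middle third, 51% in the third at the uphill end (-9.5 kcal/mol to +39.7 kcal/mol); this step's class, at -107.9 kcal/mol, belongs to the first third; for related steps textbooks know this direction, the more downhill the earlier the saddle point, as the Hammond postulate. On a next step of this step's class allow for 2 points to either side of the class's median: eight of ten or more of its steps lie within that.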